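Note to self, reading straight off the drawing: `FC(F)(F)c1ccc(/[CH:9]=[CH:7]/[O:1][CH2:2][CH:3]=[CH2:5])cc1>>FC(F)(F)c1ccc([C@H:9]([CH2:5][CH:3]=[CH2:2])[CH:7]=[O:1])cc1`. C9 carries one hydrogen and an aryl ring with a trifluoromethyl group para to it, and it sits in a double bond to C7. C7 is bonded to O1, and O1 holds the unsubstituted allyl chain: C2 on the oxygen, C3 in the middle, C5 at the terminus. Across the arrow, C9-C5 forms and O1-C2 breaks in the same step. C7-O1 rises to a double bond, C2-C3 rises to a double bond, C9-C7 drops to a single bond and C3-C5 drops to a single bond. The product is an aldehyde with the allyl chain now hanging from C9.

As drawn, from left to right, this step is a Claisen-type [3,3]-sigmatropic rearrangement of an allyl vinyl or allyl aryl ether, sulfide or amine.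

At the transition state the reacting atoms form a ring of six atoms, in a boat.

From these structures one would expect the new carbon-oxygen double bond to be the driving force, since it should be worth more than the carbon-carbon double bond consumed. The forecaster reasoned that conjugation of the aryl ring with C9-C7 would be lost in the product, and that this would leave the step less downhill than the parent. The forecaster expected that loss to raise the barrier a little, while the aryl ring should partly compensate by stabilising radical-like character at C9. The trifluoromethyl group was thought to have only a small net effect. The forecaster judged that a boat would suffer eclipsing and poorer orbital overlap than a chair, and that this would push the barrier up further.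

Convention for what comes next: energies are given in electronic energy at ωB97M-V/def2-TZVP//B3LYP-D3(BJ)/def2-SVP in the gas phase and a barrier is counted from the reactant at its lowest located minimum, unless something else is named. The climb to the saddle point comes out as a 36.5 kcal/mol barrier above the reactant at its lowest located minimum, in electronic energy at ωB97M-V/def2-TZVP//B3LYP-D3(BJ)/def2-SVP in the gas phase. On this height, the blind forecast of 36.0 kcal/mol for the barrier in electronic energy above the reactant at its lowest located minimum at ωB97M-V/def2-TZVP//B3LYP-D3(BJ)/def2-SVP in the gas phase lies 0.5 kcal/mol under the calculated value and counts as a hit.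

That is only the bare electronic rung of a ladder of energy kinds. The next rung up is a 34.7 kcal/mol barrier above the reactant at its lowest located minimum, in electronic energy with zero-point energy at ωB97M-V/def2-TZVP//B3LYP-D3(BJ)/def2-SVP in the gas phase. After it comes a 34.4 kcal/mol barrier above the reactant at its lowest located minimum, in enthalpy at ωB97M-V/def2-TZVP//B3LYP-D3(BJ)/def2-SVP in the gas phase. The free energy of activation is the gap in free energy between the saddle point and the reactant minimum, the quantity that enters a rate expression. The calculation has a 35.6 kcal/mol barrier above the reactant at its lowest located minimum, in free energy (harmonic, 1 M) at ωB97M-V/def2-TZVP//B3LYP-D3(BJ)/def2-SVP in the gas phase. Handling the low modes differently leaves a 35.2 kcal/mol barrier above the reactant at its lowest located minimum, in free energy (low modes after Grimme, 1 M) at ωB97M-V/def2-TZVP//B3LYP-D3(BJ)/def2-SVP in the gas phase.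

Now the level of theory: keeping the structures of the saddle point and of the minima on both sides as B3LYP-D3(BJ)/def2-SVP gave them, the barrier in electronic energy above the reactant at its lowest located minimum in the gas phase is 30.3 kcal/mol at B3LYP-D3(BJ)/def2-SVP, 31.9 kcal/mol at B3LYP/6-31G(d), 32.3 kcal/mol at PBE0-D3(BJ)/def2-TZVP, 34.7 kcal/mol at ωB97X-D/6-311+G(d,p) and 36.5 kcal/mol at ωB97M-V/def2-TZVP. Spelled out for one of them, with B3LYP-D3(BJ)/def2-SVP as the reference, ωB97X-D/6-311+G(d,p)//B3LYP-D3(BJ)/def2-SVP gives a barrier, counted from the reactant at its lowest located minimum, that is 4.4 kcal/mol higher, in electronic energy in the gas phase.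

Continuum solvent comes last: going from the gas phase to the SMD (solvation model based on density) continuum model of toluene at B3LYP-D3(BJ)/def2-SVP, in electronic energy, moves the barrier, counted from the reactant at its lowest located minimum, by 0.4 kcal/mol: the two values count as about the same.

Where the step leads is the last question. The path ends on a reaction energy of -14.3 kcal/mol between the minima at the two ends of the path, in electronic energy at ωB97M-V/def2-TZVP//B3LYP-D3(BJ)/def2-SVP in the gas phase. The blind forecast of -15.0 kcal/mol for the reaction energy in electronic energy between the reactant and the product, each at its lowest located minimum at ωB97M-V/def2-TZVP//B3LYP-D3(BJ)/def2-SVP in the gas phase lies 0.3 kcal/mol over the calculated value and counts as a hit.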